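`CC(=O)OCC(=O)[N:1]=[S@:7](C)[CH2:2][C:6](Cl)=[CH2:3]`

Notes to self on this sulfilimine, starting from the drawing. N1 carries a carbonyl group, whose other neighbour is a methylene bearing an acetate ester through oxygen. N1 is double-bonded to S7. S7 carries a methyl group and C2, a methylene. C2 is joined to C6, C6 carries the chlorine, and C6 is double-bonded to C3, the terminal methylene. Walking from N1 through S7, C2 and C6 to C3 gives a chain of five atoms, and N1 and C3 are its two ends.

The step as drawn: `CC(=O)OCC(=O)[N:1]=[S@:7](C)[CH2:2][C:6](Cl)=[CH2:3]>>CC(=O)OCC(=O)[N:1]([CH2:3][C:6](Cl)=[CH2:2])[S:7]C`.

As drawn, from left to right, this step is a [2,3] rearrangement of an allyl sulfilimine to an N-allyl sulfenamide.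

Comparing the two sides: C3-N1 forms and C2-S7 breaks. N1-S7 drops to a single bond; C6-C2 rises to a double bond and C3-C6 drops to a single bond, so the terminal methylene of the drawn product is C2. N1 ends up with three neighbours: the carbonyl carbon, S7 and C3. S7 keeps its methyl group and its link to N1. The chlorine stays on C6, and the acetate ester takes no part in any drawn change. In the drawing of the reactant S7 has a defined configuration; in the product S7 has two neighbours and no configuration is drawn.

Now the path. For the energies here, unless something else is named, barriers are counted from the minimum at the reactant end of the path and given in electronic energy, in the gas phase, at B3LYP-D3(BJ)/def2-SVP. For the bonds, charges are IAO charges and bond orders are Wiberg bond orders in the IAO basis.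

Where on the path does the transition state lie? The transition state lies at 57% of the stretch of the path in which the bonds change. What do C3-N1 and C2-S7 look like at that point? The point at 57% of the stretch of the path in which the bonds change has an electronic energy at B3LYP-D3(BJ)/def2-SVP in the gas phase of 5.7 kcal/mol above the minimum at the reactant end of the path, with 2.34 Å for C3-N1 (bond order 0.23), 2.21 Å for C2-S7 (0.52).

How high is the barrier for this step? The calculation gives a barrier of 5.7 kcal/mol in electronic energy above the minimum at the reactant end of the path at B3LYP-D3(BJ)/def2-SVP in the gas phase. Beside it stands a barrier of 14.0 kcal/mol in electronic energy above the minimum at the reactant end of the path at ωB97M-V/def2-TZVP//B3LYP-D3(BJ)/def2-SVP in the gas phase.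

Is this transition state early or late? Early or late is judged here by the bond orders: on average the two forming and breaking bonds have come 31% of their way at the transition state (early under 40%, late over 60%), which makes it early; the place on the way, in per cent of the stretch, is a second measure. The path runs in one stage.

How do C3-N1 and C2-S7 stand close to the end of the stretch? The point at 98% of the stretch of the path in which the bonds change has an electronic energy at B3LYP-D3(BJ)/def2-SVP in the gas phase of 20.2 kcal/mol below the minimum at the reactant end of the path, with 1.54 Å for C3-N1 (bond order 0.91), 2.77 Å for C2-S7 (0.04). At 98% of that stretch the path is not yet at its end: the energy there lies 17.7 kcal/mol above the minimum at the product end of the path. The step has a reaction energy that comes to -37.9 kcal/mol in electronic energy between the minima at the two ends of the path at B3LYP-D3(BJ)/def2-SVP in the gas phase. Oxidised sulfur needs a larger basis than def2-SVP. This step's reaction energy is better taken from ωB97M-V/def2-TZVP, which on the same geometries gives -30.1 kcal/mol.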